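What the forecaster could see were the structures, the bonds that change, the level, the medium and the question asked; what it could not see was any number of the calculation. The step as drawn is `Clc1cccc([C:7]2(c3cccc(Cl)c3)[N:2]=[N:9][CH2:6][S:5]2)c1>>Clc1cccc([C-:7](c2cccc(Cl)c2)[S+:5]=[CH2:6])c1.[N:2]#[N:9]`. As drawn, from left to right, this step is a loss of dinitrogen from a 2,5-dihydro-1,3,4-thiadiazole to a reactive thiocarbonyl ylide, which goes on to a thiirane in the Barton-Kellogg olefination.

The ring of the reactant has five members. C7 bears two meta-chlorophenyl groups and is bonded to N2 and S5. N2 is doubly bonded to N9, N9 is bonded to the methylene carbon C6, and C6 is bonded to S5. On the product side stand dinitrogen and the ylide, with a negative formal charge on C7 and a positive one on S5. Two bonds break, C6-N9 and N2-C7. C6-S5 rises to a double bond, and N9-N2 ends as a triple bond.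

The forecaster reasoned that the two breaking bonds would differ. It argued that the two aryl groups on C7 would help to carry negative charge at that carbon, and that the bare methylene carbon C6 would have no such help. It expected N2-C7 to be stretched further than C6-N9 at the transition state. The forecaster reasoned that the very stable dinitrogen and the aryl-bearing ylide would make the step clearly exergonic, and that the transition state would therefore come early. Both carbon-nitrogen bonds should then be stretched only moderately, and the nitrogen-nitrogen bond should still be short of a triple bond. The forecaster judged that rings of this kind would lose nitrogen on gentle warming, and it inferred its figure for the barrier from that.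

In the calculation, the path runs in one stage. How far have the two breaking bonds stretched at its saddle point? Starting from C6-N9 measuring 1.47 Å at the reactant end of the path, the path reaches C6-N9 measuring 1.86 Å at the transition state. The forecast of 1.90 Å for C6-N9 came out 0.04 Å too long, which counts as a hit. The other breaking bond starts as N2-C7 measuring 1.51 Å at the reactant end of the path and arrives as N2-C7 measuring 2.19 Å at the transition state. The forecast of 2.25 Å for N2-C7 came out 0.06 Å too long, which counts as a hit.

What do the bond orders say about the same structure? Here charges are IAO charges and bond orders are Wiberg bond orders in the IAO basis, at B3LYP-D3(BJ)/def2-SVP. The optimised saddle point has a bond order of 0.54 for C6-N9 at the transition state and a bond order of 0.36 for N2-C7. Around the ring, the computed structure shows a bond order of 1.18 for C6-S5, a bond order of 2.47 for N9-N2 and a bond order of 1.14 for C7-S5. Measured against the two ends of the path, C6-N9 has made 47% of its change in bond order, and N2-C7 has made 63% of its change in bond order. On average the two breaking bonds stand at 55% of their change in bond order, and the step has a synchronicity of 0.85 at the transition state. On the place of the saddle point along the path, the blind forecast that the transition state would be early does not hold: this is a central transition state.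

The energies come next. The level is ωB97M-V/def2-TZVP//B3LYP-D3(BJ)/def2-SVP in the gas phase and the energies are given in free energy (low modes after Grimme, 1 atm), unless something else is named; a barrier is counted from the minimum at the reactant end of the path. The step as a whole carries a reaction energy in free energy (low modes after Grimme, 1 atm) between the minima at the two ends of the path at ωB97M-V/def2-TZVP//B3LYP-D3(BJ)/def2-SVP in the gas phase that comes to -8.4 kcal/mol. How high is the climb to the saddle point? Across the functionals and basis sets, the barrier in free energy (low modes after Grimme, 1 atm) above the minimum at the reactant end of the path in the gas phase, always with the saddle point and the minima on both sides as optimised at B3LYP-D3(BJ)/def2-SVP, comes to 17.3 kcal/mol at B3LYP-D3(BJ)/def2-SVP, 23.7 kcal/mol at M06-2X/6-31G(d), 24.6 kcal/mol at ωB97X-D/6-311+G(d,p), 22.9 kcal/mol at ωB97X-D/def2-TZVP and 22.6 kcal/mol at ωB97M-V/def2-TZVP. The blind forecast of 25.0 kcal/mol for the barrier in free energy (low modes after Grimme, 1 atm) above the minimum at the reactant end of the path at ωB97M-V/def2-TZVP//B3LYP-D3(BJ)/def2-SVP in the gas phase came out 2.4 kcal/mol too high.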